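`C[C@@]1(C=O)C[C@H:4]2[CH:2]=[N:5][C@@H:7]1[N:6]=[N:3]2`

I start with what sits on the reacting atoms. C7 is bonded to N5, to N6 and to the quaternary carbon that bears the methyl and formyl groups. C4 is bonded to N3, to C2 and to a methylene carbon. C2 and N5 share a double bond. N3 and N6 share a double bond too, and they bridge C4 and C7.

I write the step down: `C[C@@]1(C=O)C[C@H:4]2[CH:2]=[N:5][C@@H:7]1[N:6]=[N:3]2>>C[C@@]1(C=O)C[CH:4]=[CH:2][N:5]=[CH:7]1.[N:3]#[N:6]`.

As drawn, from left to right, this step is a retro-Diels-Alder loss of dinitrogen from the bicyclic adduct of an azine and an alkene.

I read the changes off the drawing. Two bonds break: C4-N3 and N6-C7. C4-C2 rises to a double bond. C7-N5 rises to a double bond. N5-C2 drops to a single bond. N3-N6 becomes the triple bond of dinitrogen.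

Next comes what a forecaster made of these structures before any calculation. The forecaster expected a large driving force from the departure of so stable a small molecule. It reasoned that so strongly downhill a step should have an early transition state. It expected both bonds to be stretched only modestly there. The forecaster argued that the lone pair on N5 should push into the departing N6-C7 bond. It expected N6-C7 to stretch first, with C4-N3 following. The forecaster pictured one stage through a single transition state. The second bond would collapse once the first had largely gone. The forecaster judged such a loss of dinitrogen easy. It reasoned that the neighbouring nitrogen lone pair should lower the barrier further, while the need to break a carbon-nitrogen bond should keep it from being trivial.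

I fix my conventions now. The level is B3LYP-D3(BJ)/def2-SVP in the gas phase and the energies are given in electronic energy, unless something else is named; a barrier is counted from the minimum at the reactant end of the path. Bond orders are Wiberg bond orders in the IAO basis.

I turn to C4-N3 and N6-C7 on the climb. At 26% of the stretch of the path in which the bonds change the electronic energy at B3LYP-D3(BJ)/def2-SVP in the gas phase is 7.6 kcal/mol above the minimum at the reactant end of the path, with C4-N3 at 1.84 Å (bond order 0.58), N6-C7 at 1.78 Å (0.61).

Where does the transition state lie? The transition state lies at 27% of the stretch of the path in which the bonds change. The blind forecast that the transition state would be early holds: the two breaking bonds have made 39% of their change in bond order at the transition state, on average: by that measure (under 40% early, over 60% late) it is early; where it lies on the way, in per cent of the stretch, is another measure.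

Do C4-N3 and N6-C7 change in sequence or together? The blind forecast that N6-C7 would change before C4-N3 along the path does not hold: along the path C4-N3 and N6-C7 change together.

Now the shape of the path. The forecast that the path would run in one stage holds: along the path the bonds change in one stage.

How high is the climb? The calculation gives an 11.0 kcal/mol barrier in electronic energy above the minimum at the reactant end of the path at ωB97M-V/def2-TZVP//B3LYP-D3(BJ)/def2-SVP in the gas phase. Computed along the path, the climb comes out as a 7.6 kcal/mol barrier in electronic energy above the minimum at the reactant end of the path at B3LYP-D3(BJ)/def2-SVP in the gas phase. The blind forecast of 24.0 kcal/mol for the barrier in electronic energy above the minimum at the reactant end of the path at B3LYP-D3(BJ)/def2-SVP in the gas phase came out 16.4 kcal/mol too high.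

I look at C4-N3 and N6-C7 once more. At 98% of the stretch of the path in which the bonds change the electronic energy at B3LYP-D3(BJ)/def2-SVP in the gas phase is 21.8 kcal/mol below the minimum at the reactant end of the path, with C4-N3 at 2.56 Å (bond order 0.05), N6-C7 at 2.45 Å (0.06). The point at 98% of that stretch is not the path's end: its energy stands 11.2 kcal/mol above the minimum at the product end of the path. The step has a reaction energy of -33.0 kcal/mol in electronic energy between the minima at the two ends of the path at B3LYP-D3(BJ)/def2-SVP in the gas phase.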